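The bonds to be made and broken can be read from `CC(=O)O[C:9]1=[CH:7][C@:5](C)([C:1](C)=O)[CH:4]=[CH:6]1>>CC(=O)O[C:9]1=[CH:6][CH:4]=[C:5](C)[C@H:7]1[C:1](C)=O`: C1-C7 forms and C1-C5 breaks.

The step drawn here, read from left to right, is a [1,5]-sigmatropic shift of an acyl group around a cyclopentadiene ring.

What is the reactant? It is a cyclopentadiene ring of five carbon atoms, with two double bonds and one saturated ring carbon. That saturated carbon is C5, joined in the ring to C4 and C7. From C4 the ring runs by a double bond to C6, by a single bond to C9, by a double bond to C7, and by a single bond back to C5.

What sits on these atoms? C5 is a stereocentre and bears a methyl group and an acetyl group. C1 is the carbonyl carbon of that acetyl group, so it carries a methyl group and a doubly bonded oxygen besides its bond to C5. C9 bears an acetoxy group through the ester oxygen. C4, C6 and C7 each bear one hydrogen.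

What happens to the ring bonds? C5-C4 rises to a double bond, and so does C9-C6. C7-C9 drops to a single bond, and so does C6-C4.

What is new in the product? The acetyl group now stands on C7, which is the saturated ring carbon and the stereocentre and bears one hydrogen as well. C5 has become a doubly bonded ring carbon and bears the methyl group alone. The acetoxy group remains on C9, now a neighbour of the carbon that carries the acetyl group through a single bond.

Electronic energies in the gas phase, barriers from the reactant at its lowest located minimum; both levels on geometries from B3LYP-D3(BJ)/def2-SVP. 25.7 kcal/mol at B3LYP/def2-SVP, 26.1 kcal/mol at B3LYP-D3(BJ)/def2-SVP: this step's barrier moves by +0.4 kcal/mol between the two. Of its class 136 steps are computed alike: for them that move has a median of +0.4 kcal/mol, and eight of ten lie between -0.3 kcal/mol and +1.2 kcal/mol: this step lies inside that span. The class's median move, +0.4 kcal/mol, is small: what counts on a next step of this class computed alike is the allowance: the barrier at B3LYP/def2-SVP with the median added came within 0.8 kcal/mol of the barrier at B3LYP-D3(BJ)/def2-SVP in eight of ten or more of these steps. For this step the sum is 26.1 kcal/mol and the barrier at B3LYP-D3(BJ)/def2-SVP 26.1 kcal/mol: 0.0 kcal/mol apart, within the allowance; without the median added the miss is 0.4 kcal/mol; this step is one of the 136 steps counted.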